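Which bonds change in the step `CC(=O)[N-:4][N+:3](C)=[CH2:8].COC(=O)[CH:7]=[CH2:5]>>COC(=O)[C@@H:7]1[N:4](C(C)=O)[N:3](C)[CH2:8][CH2:5]1`, how high is its barrier, and what is to be allowed for on a next step of its class?

Two bonds have to be made and two double bonds reduced: C8-C5 forms, N4-C7 forms, C8-N3 drops to a single bond, and C5-C7 drops to a single bond. As drawn, from left to right, this step is a 1,3-dipolar cycloaddition of an azomethine imine to an alkene.

The molecule `[CH2:8]=[N+:3](C)[N-:4]C(C)=O` holds three of its atoms in a row: C8, N3 and N4. C8 is a methylene end, joined by a double bond to N3. N3 carries the formal positive charge and a methyl group. N4, bonded to N3, carries the formal negative charge and an acetyl group. The chain of three atoms reacts at its two ends, C8 and N4.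

The other molecule, `[CH2:5]=[CH:7]C(=O)OC`, is methyl acrylate. Its double bond joins C5, a methylene end with two hydrogens, to C7, which carries one hydrogen and the methyl ester group. The drawn product pairs the two methylene ends, C8 with C5, and pairs N4 with C7, the carbon that holds the ester group.

The product `COC(=O)[C@H:7]1[CH2:5][CH2:8][N:3](C)[N:4]1C(C)=O` is a neutral ring of five atoms, N3, N4, C7, C5 and C8, with the two nitrogens adjacent. The formal charges on N3 and N4 are gone in it. N3 keeps its methyl group and N4 its acetyl group, C5 and C8 are ring methylene groups, and C7 is a stereocentre with one hydrogen and the ester group, drawn with a single configuration. The transition state of this step has the endo shape, with the ester carbonyl group s-cis to the C5-C7 double bond.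

Both barriers are electronic energies in the gas phase, counted from the complex of the two partners, on geometries from B3LYP-D3(BJ)/def2-SVP. The two molecules first bind to a complex that lies 8.6 kcal/mol below them at B3LYP-D3(BJ)/def2-SVP; the saddle point lies above that complex and 0.9 kcal/mol below the separated molecules: hence the barriers here count from the complex. One caution: in a basis of this size each partner borrows the other's basis functions once the two are close, which lowers the complex and the transition state by a few kcal/mol against the separated molecules (basis-set superposition). The barrier of this step: 7.7 kcal/mol at B3LYP-D3(BJ)/def2-SVP; 9.6 kcal/mol at B3LYP-D3(BJ)/def2-TZVP; the move, +1.9 kcal/mol. That move has a median of +2.3 kcal/mol in its class (133 steps computed alike) and runs from +1.6 kcal/mol to +2.9 kcal/mol in eight of ten: this step lies inside that span. What to allow for on a next step of this class computed alike: 0.7 kcal/mol around the barrier at B3LYP-D3(BJ)/def2-SVP with the class's median added, as in eight of ten or more of these steps. For this step too the sum came within the allowance: 10.0 kcal/mol, 0.4 kcal/mol from its barrier at B3LYP-D3(BJ)/def2-TZVP; with nothing added the two barriers lie 1.9 kcal/mol apart; this step is one of the 133 steps counted.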